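Given `[CH:2]#[N+:9][CH2-:8].CO[C@H](C)[CH:3]=[O:5]>>CO[C@H](C)[C@H:3]1[CH:2]=[N:9][CH2:8][O:5]1`, how far has each of the two new bonds come by the time the transition state is reached?

The step drawn here, read from left to right, is a 1,3-dipolar cycloaddition of a nitrile ylide to a carbonyl group.

Partner A is `[CH:2]#[N+:9][CH2-:8]`, which bears C2, C8 and N9, and partner B is `CO[C@H](C)[CH:3]=[O:5]`, which bears C3 and O5. Partner A is a short chain: C2 bears one hydrogen and is triple-bonded to N9, which carries the formal positive charge, and N9 is joined to C8, a methylene end with the formal negative charge. Partner B is an aldehyde with C3 as its carbonyl carbon and O5 as its oxygen. Next to C3 stands a stereocentre that bears a methoxy group and a methyl group, and its bonds are drawn alike on both sides of the arrow.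

Two bonds form, C2-C3 and C8-O5, and C3-O5 drops to a single bond. The product is a five-membered ring. In it, N9 is joined to C2 by a double bond and to C8 by a single bond, and C3 has become a new stereocentre. The drawing shows where the two ends of partner A land and carries no sequence. Do the two new bonds grow in one stage? Which of them has come further at the saddle point? Which partner hands electrons to the other, and what does it cost to bend each one into shape?

By bond order is meant the Wiberg bond order in the IAO basis, by charge the IAO charge, at B3LYP-D3(BJ)/def2-SVP. Along the path the bonds change in one stage. The optimised saddle point has lengths of 2.08 Å for C2-C3 and 2.55 Å for C8-O5 at the transition state. The product end of the path has a C2-C3 distance of 1.51 Å at the product end of the path and a C8-O5 distance of 1.43 Å.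

Distances alone leave the progress of each bond open, and the bond orders speak to it. The saddle point carries a bond order of 0.37 for C2-C3 at the transition state and a bond order of 0.14 for C8-O5. In terms of progress, C2-C3 has made 34% of its change in bond order, and C8-O5 has made 13% of its change in bond order. Along the path C8-O5 lags behind C2-C3. For the bonds already present in the partners, the same structure has a bond order of 1.61 for C3-O5 at the transition state and a bond order of 1.59 for N9-C8. This is an early transition state.

Now the direction of electron flow. In the calculation, partner A has given up 0.28 e of charge at the transition state, and partner B has taken up 0.28 e of charge at the transition state. The carbonyl oxygen goes from a charge of -0.41 e on O5 at the reactant end of the path to a charge of -0.51 e on O5 at the transition state.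

For the energies, barriers are counted from the complex of the two partners; unless something else is named they are given in electronic energy, in the gas phase, at ωB97M-V/def2-TZVP//B3LYP-D3(BJ)/def2-SVP. Of the two orbital pairings, the gap from the HOMO of partner B to the LUMO of partner A at B3LYP-D3(BJ)/def2-SVP, 6.6 eV, is larger than the gap from the HOMO of partner A to the LUMO of partner B at B3LYP-D3(BJ)/def2-SVP, 4.8 eV.

What, then, does the bending cost? The electronic distortion energy of partner A at B3LYP-D3(BJ)/def2-SVP in the gas phase, 8.2 kcal/mol, is larger than that of partner B, 6.9 kcal/mol. Set against that cost stands an electronic interaction energy of -18.4 kcal/mol between the two distorted partners at the transition state at B3LYP-D3(BJ)/def2-SVP in the gas phase.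

How high is the climb from the complex? The calculation gives a barrier in electronic energy above the complex of the two partners at ωB97M-V/def2-TZVP//B3LYP-D3(BJ)/def2-SVP in the gas phase that comes to 3.2 kcal/mol.

And where does the step end? The path closes with a reaction energy of -58.7 kcal/mol in electronic energy between the minima at the two ends of the path at ωB97M-V/def2-TZVP//B3LYP-D3(BJ)/def2-SVP in the gas phase.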